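Swap the fluorine on a diene for a methoxy group: what happens at the two bonds that close the ring? The fluoro member runs as `C[C:1](=[CH2:3])[C:7](F)=[CH2:8].FC(F)C[CH:9]=[O:2]>>C[C:1]1=[C:7](F)[CH2:8][C@H:9](CC(F)F)[O:2][CH2:3]1`. The methoxy member starts from the diene `[CH2:3]=[C:1](C)[C:7](=[CH2:8])OC` and meets the same aldehyde, `[O:2]=[CH:9]CC(F)F`, to give `CO[C:7]1=[C:1](C)[CH2:3][O:2][C@H:9](CC(F)F)[CH2:8]1`. In both, C8-C9 forms and C3-O2 forms, and the product carries a ring of six atoms. C7-C1 rises to a double bond, and C1-C3, C7-C8 and C9-O2 drop to single bonds.

The one thing changed is the group on C7. That carbon takes on no new partner, but it stands right next to C8, one end of the new C8-C9 bond. The other new bond, C3-O2, sits at the opposite end of the diene, with C1 between it and C7. That leaves some plain questions. Does the barrier move with this swap, and in which direction? Does the change show up at the neighbouring bond, at the distant one, or at both? And how does the step end?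

Before any energy, a note on how to read them: unless the sentence names something else, read every energy as electronic energy at ωB97M-V/def2-TZVP on geometries from B3LYP-D3(BJ)/def2-SVP in the gas phase and every barrier as measured from the separated molecules. With that settled, the calculation finds that from the methoxy member to the fluoro member the barrier in electronic energy above the separated molecules at ωB97M-V/def2-TZVP//B3LYP-D3(BJ)/def2-SVP in the gas phase goes up by 1.9 kcal/mol, from 21.7 kcal/mol to 23.6 kcal/mol.

Now the two transition states, side by side, one bond at a time. Start with the bond beside the changed group: C8-C9 at the transition state of the fluoro member, 2.00 Å, is longer than that bond at the transition state of the methoxy member, 1.90 Å. Then the bond at the opposite end of the diene: C3-O2 at the transition state of the fluoro member, 2.09 Å, is shorter than that bond at the transition state of the methoxy member, 2.22 Å.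

Distances are one gauge and bond orders another. For the second gauge, the bond orders are of Wiberg's kind, in the IAO basis, at B3LYP-D3(BJ)/def2-SVP. Which of the two new bonds has come further in each member? Bond by bond, at the transition state of the fluoro member, C3-O2 is less advanced than C8-C9, and at the transition state of the methoxy member, C8-C9 is further along than C3-O2. How much of the job is done overall? The mean share of their change in bond order that the two forming bonds have made at the transition state of the methoxy member, 41%, and that at the transition state of the fluoro member, 42%, are about the same. How evenly do the two bonds share the work? The synchronicity at the transition state of the fluoro member, 0.78, is larger than that at the transition state of the methoxy member, 0.63. And where on the path does each transition state stand? The transition state is central in both members.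

Then the end of the step, with the ring in hand. As computed, the reaction energy in electronic energy between the separate, relaxed molecules of the two sides at ωB97M-V/def2-TZVP//B3LYP-D3(BJ)/def2-SVP in the gas phase for the methoxy member, -27.6 kcal/mol, is higher than that for the fluoro member, -30.8 kcal/mol. A second pair of barriers sits beside the first: the barrier in electronic energy above the separated molecules at B3LYP-D3(BJ)/def2-SVP in the gas phase for the fluoro member, 16.2 kcal/mol, is higher than that for the methoxy member, 14.5 kcal/mol.

And the C3-O2 distance at the transition state, does it go with the barrier?

In this pair the lower barrier in electronic energy above the separated molecules at ωB97M-V/def2-TZVP//B3LYP-D3(BJ)/def2-SVP in the gas phase goes with the longer C3-O2 distance at the transition state. The members are compared by their exo transition states, and the endo ones are left out.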